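What do the drawn structures show before any energy is asked for? The three-atom partner `[N-:9]=[N+:4]=[O:1]` is a chain, with a formal negative charge on N9 and a formal positive charge on N4. The alkene `CC(C)OC(=O)[CH:2]=[CH2:6]` carries an isopropyl ester group on C2, while C6 is a bare methylene end. In the product `CC(C)OC(=O)[C@H:2]1[N:9]=[N:4][O:1][CH2:6]1` a ring of five atoms is drawn. O1-C6 forms and N9-C2 forms in the same step. In the transition state the ester carbonyl group is s-cis to the reacting C2-C6 double bond.

How high should the climb be? The forecaster reasoned that the linear three-atom partner is strongly stabilised and would have to bend at a cost. It thought that the ester group would help by letting negative character at C2 spread into the carbonyl. For the reaction energy, the forecaster argued that trading two pi bonds for two sigma bonds should pay. It reasoned that a weak oxygen-nitrogen single bond in the ring and the sacrifice of the stable linear partner would limit the release.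

Before any number, what convention applies? Throughout, unless something else is named, an energy here is an electronic energy at ωB97M-V/def2-TZVP on geometries from B3LYP-D3(BJ)/def2-SVP in the gas phase, and a barrier is counted from the separated molecules. For the saddle point the calculation finds a 27.3 kcal/mol barrier in electronic energy above the separated molecules at ωB97M-V/def2-TZVP//B3LYP-D3(BJ)/def2-SVP in the gas phase. On the height of the climb: the blind forecast of 25.0 kcal/mol for the barrier in electronic energy above the separated molecules at ωB97M-V/def2-TZVP//B3LYP-D3(BJ)/def2-SVP in the gas phase came out 2.3 kcal/mol too low. The product side comes with a reaction energy of -8.2 kcal/mol in electronic energy between the separate, relaxed molecules of the two sides at ωB97M-V/def2-TZVP//B3LYP-D3(BJ)/def2-SVP in the gas phase. The blind forecast of -18.0 kcal/mol for the reaction energy in electronic energy between the separate, relaxed molecules of the two sides at ωB97M-V/def2-TZVP//B3LYP-D3(BJ)/def2-SVP in the gas phase came out 9.8 kcal/mol too low.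

Which kind of energy is meant by the barrier? With vibrations at rest included, going from electronic energy to electronic energy with zero-point energy at B3LYP-D3(BJ)/def2-SVP in the gas phase raises the barrier, counted from the separated molecules, by 1.1 kcal/mol. The enthalpy of activation is the heat content of the saddle point minus that of the starting molecules, thermal terms included. Here going from electronic energy to enthalpy at B3LYP-D3(BJ)/def2-SVP in the gas phase moves the barrier, counted from the separated molecules, by 0.2 kcal/mol, which counts as about the same. The free energy comes next, as a 39.1 kcal/mol barrier in free energy (harmonic, 1 atm) above the separated molecules at ωB97M-V/def2-TZVP//B3LYP-D3(BJ)/def2-SVP in the gas phase. What does the handling of the softest vibrations do to it? The answer is a 39.7 kcal/mol barrier in free energy (low modes after Grimme, 1 atm) above the separated molecules at ωB97M-V/def2-TZVP//B3LYP-D3(BJ)/def2-SVP in the gas phase. With the other standard state one reads a 37.8 kcal/mol barrier in free energy (low modes after Grimme, 1 M) above the separated molecules at ωB97M-V/def2-TZVP//B3LYP-D3(BJ)/def2-SVP in the gas phase.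

What do other levels say of the same geometries? Side by side, on the geometries optimised at B3LYP-D3(BJ)/def2-SVP, the saddle point's and those of the minima on both sides, the barrier in electronic energy above the separated molecules in the gas phase comes to 22.8 kcal/mol at B3LYP-D3(BJ)/def2-SVP, 27.7 kcal/mol at ωB97X-D/6-311+G(d,p), 27.0 kcal/mol at ωB97X-D/def2-SVP and 27.3 kcal/mol at ωB97M-V/def2-TZVP. And a surrounding medium? For one model, going from the gas phase to the SMD (solvation model based on density) continuum model of acetonitrile at B3LYP-D3(BJ)/def2-SVP, in electronic energy, lowers the barrier, counted from the separated molecules, by 1.1 kcal/mol. For another, going from the gas phase to the SMD (solvation model based on density) continuum model of toluene at B3LYP-D3(BJ)/def2-SVP, in electronic energy, moves the barrier, counted from the separated molecules, by 0.7 kcal/mol, which counts as about the same.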